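A: The forecaster thought of one thing on seeing `CSc1nc2c(nsc2n1[C@@H:3]1C[C@@H]([C@@H](CO)O1)O)C.O=C1[N:6]([O:4])C(c2c1cccc2)=O>>CSc1nc2c(nsc2n1[C:3]1C[C@H](O)[C@@H](CO)O1)C.[OH:4][N:6]1C(c2c(C1=O)cccc2)=O`: the oxygen radical would take H3 from C3 and leave a carbon radical. The forecaster had the structures, the bonds that change, the method and what was asked, and no number.

A: The drawing shows a hydrogen atom transfer to the phthalimide N-oxyl radical.

B: What did it make of C3?

A: The forecaster reasoned that the ring oxygen and the ring nitrogen on C3 would both help a radical there. It reasoned that C3-H3 should be fairly weak, close in strength to the oxygen-hydrogen bond of the hydroxy imide.

B: And the shape of the transition state?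

A: The forecaster expected a nearly thermoneutral step with a transition state near the midpoint. Both bonds should be stretched by comparable amounts, and the oxygen-hydrogen distance should be the shorter of the two because that bond is intrinsically shorter.

B: What would set the height of the barrier?

A: The forecaster thought the electrophilic oxyl would suit the electron-rich hydrogen on C3 through polar effects, and that this would help the barrier. It argued that the radical stabilisation would be only partly expressed at the saddle point, since the geometry would have to reorganise. It reasoned that contacts holding the partners together would have to be given up to reach H3, which would raise the barrier.

B: Now the calculation. What do its energies refer to?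

A: For what comes next, the measure is gas-phase electronic energy, from the complex of both partners. Behind energies and structures stands a neural network potential named OrbMol v2. The potential approximates ωB97M-V/def2-TZVPD. The electronic energies were corrected by a small network trained on like steps at the potential's target DFT level.

B: How high is the step?

A: The computation gives a barrier that comes to 22.8 kcal/mol. The blind guess of 14.0 kcal/mol for the barrier ended up 8.8 kcal/mol too low. The start is one located arrangement of the partners, in one conformer, which need not be the lowest.

B: What of the reaction energy?

A: The step comes with an 8.7 kcal/mol reaction energy between the minima at either end, the products lying together as one complex. At this level and between these minima, the step is further uphill than the nearly thermoneutral one the forecaster expected.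

B: And the nitrogen-oxygen bond of the imide?

A: The optimised structures have N6-O4 at 1.25 Å in the path's first minimum, N6-O4 at 1.33 Å in the transition structure and N6-O4 at 1.36 Å at the path's product end.

B: Now C3-H3, the bond that breaks.

A: Here the computed geometries show a C3-H3 length of 1.10 Å at the reactant end of the path and C3-H3 at 1.30 Å in the transition state. The guess of 1.31 Å for C3-H3 came out 0.01 Å too long.

B: And H3-O4, the bond that forms?

A: On that side the calculation yields H3-O4 measuring 0.98 Å in the path's last minimum and H3-O4 at 1.25 Å at the saddle point. The forecast of 1.22 Å for H3-O4 ended up 0.03 Å too short. Zero-point energy is not part of the electronic energies, and a hydrogen moves in this step. A hydrogen bond that is not drawn joins the former H3 to a hydroxyl oxygen (four bonds from C3) at the end.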